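`CO[C:9]1=[C:8](OC)[C@H:4](c2ccoc2)[C:2]1=O`

On the left of this case stands a four-membered ring of C2, C4, C8 and C9, and all four reacting atoms belong to it. C2 bears the carbonyl oxygen. C8 and C9 share the ring's double bond, and each bears a methoxy group. C4 lies between C2 and C8 and bears a hydrogen and a furan ring, so the bond from the carbonyl carbon to the carbon with the furan ring is C2-C4. The step as drawn is `CO[C:9]1=[C:8](OC)[C@H:4](c2ccoc2)[C:2]1=O>>CO[C:9](/[C:8](OC)=[CH:4]\c1ccoc1)=[C:2]=O`. As drawn, from left to right, this step is an electrocyclic ring opening of a cyclobutenone to a vinylketene.

Setting the two sides against each other, C2-C4 breaks. C2-C9 rises to a double bond, C8-C4 rises to a double bond, and C9-C8 drops to a single bond. On the right, C2 is doubly bonded to both C9 and its oxygen, while the methoxy groups remain on C8 and C9 and the furan ring remains on C4.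

The structures as drawn leave two matters open. How high is the barrier to this change, and how far does that number differ from one level to another for the same structures? The saddle point and the minima on both sides of it were optimised at B3LYP-D3(BJ)/def2-SVP, and each other level discussed here is a single point on those geometries. What follows is electronic energy at B3LYP-D3(BJ)/def2-SVP in the gas phase wherever nothing else is named, with each barrier counted from the minimum at the reactant end of the path.

At the level of the geometries, the calculation finds a barrier in electronic energy above the minimum at the reactant end of the path at B3LYP-D3(BJ)/def2-SVP in the gas phase that comes to 25.9 kcal/mol. Beside that barrier stands a reaction energy in electronic energy between the minima at the two ends of the path at B3LYP-D3(BJ)/def2-SVP in the gas phase that comes to 15.4 kcal/mol.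

What stands at the level with the same basis set and no dispersion term? The single point there returns a barrier in electronic energy above the minimum at the reactant end of the path at B3LYP/def2-SVP//B3LYP-D3(BJ)/def2-SVP in the gas phase that comes to 27.7 kcal/mol. With it comes a reaction energy in electronic energy between the minima at the two ends of the path at B3LYP/def2-SVP//B3LYP-D3(BJ)/def2-SVP in the gas phase that comes to 17.0 kcal/mol. At B3LYP-D3(BJ)/def2-SVP, in electronic energy, the D3(BJ) dispersion term lowers the barrier, counted from the minimum at the reactant end of the path, by 1.7 kcal/mol.

The remaining level has another functional and another basis set. For this step it gives a barrier in electronic energy above the minimum at the reactant end of the path at ωB97X-D/def2-TZVP//B3LYP-D3(BJ)/def2-SVP in the gas phase that comes to 31.6 kcal/mol, and the two ends of the path are separated by a reaction energy in electronic energy between the minima at the two ends of the path at ωB97X-D/def2-TZVP//B3LYP-D3(BJ)/def2-SVP in the gas phase that comes to 19.8 kcal/mol. Set against the level of the geometries, going from B3LYP-D3(BJ)/def2-SVP to ωB97X-D/def2-TZVP//B3LYP-D3(BJ)/def2-SVP, in electronic energy in the gas phase, raises the barrier, counted from the minimum at the reactant end of the path, by 5.6 kcal/mol.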